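`[N-:3]=[N+:7]=[O:4].Clc1cccc(C[C:6]#[CH:1])c1`

Start with the bonds that have to be made and broken: what becomes of O4-C6 and N3-C1 in `[N-:3]=[N+:7]=[O:4].Clc1cccc(C[C:6]#[CH:1])c1>>Clc1cccc(C[c:6]2[o:4][n:7][n:3][cH:1]2)c1`? The step drawn here, read from left to right, is a 1,3-dipolar cycloaddition of nitrous oxide to an alkyne. You have two molecules on the left. The first, `[N-:3]=[N+:7]=[O:4]`, is a chain of three atoms, N3, N7 and O4, joined by two double bonds, with the formal negative charge on N3 and the formal positive charge on N7. The second, `[CH:1]#[C:6]Cc1cccc(Cl)c1`, is a terminal alkyne: C1 carries one hydrogen and a triple bond to C6, and C6 carries a methylene group leading to a benzene ring, with chlorine meta to that methylene. What stands on the right? One neutral molecule, `Clc1cccc(C[c:6]2[cH:1][n:3][n:7][o:4]2)c1`, built around a five-membered ring of one oxygen, two nitrogens and two carbons. Which bonds are new? There are two: O4 joins C6, and N3 joins C1. Which are gone? None breaks as drawn: O4-N7, N7-N3 and C6-C1 all lie in the ring, and the product shows neither a triple bond nor a formal charge. What surrounds the two carbons now? C6 is bonded to O4, C1 and the methylene carbon, and C1 to N3, C6 and its hydrogen.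

Both levels are run on one set of geometries, from B3LYP-D3(BJ)/def2-SVP; each reaction energy is taken between the separate, relaxed molecules of the two sides; electronic energies in the gas phase are used throughout. This step's reaction energy is -42.3 kcal/mol at B3LYP/def2-SVP and -46.6 kcal/mol at B3LYP-D3(BJ)/def2-SVP: the reaction energy shifts by -4.3 kcal/mol. Within the class, over 119 counted steps, the same change of level shifts the reaction energy by -4.3 kcal/mol in the median, by -6.0 kcal/mol to -3.9 kcal/mol in eight of ten; among those counted, this step lies inside that span. On a further step of the class, the reaction energy at B3LYP-D3(BJ)/def2-SVP is estimated as the one at B3LYP/def2-SVP less 4.3 kcal/mol; 1.7 kcal/mol is the margin (how far that span reaches from its median); that margin is on the change of level alone. On this step -42.3 kcal/mol less 4.3 kcal/mol gives -46.6 kcal/mol, which is the value computed at B3LYP-D3(BJ)/def2-SVP to the tenth; if the 4.3 kcal/mol is left out, the gap comes to 4.3 kcal/mol.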